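`CS(=O)(=O)/[CH:9]=[CH:3]/[CH:1]=[CH2:4].C=C[CH:8]=[O:7]>>C=C[C@H:8]1[CH2:4][CH:1]=[CH:3][C@@H:9](S(C)(=O)=O)[O:7]1`

`C1CC1/[CH:9]=[CH:3]/[CH:1]=[CH2:4].C=C[CH:8]=[O:7]>>C=C[C@@H:8]1[CH2:4][CH:1]=[CH:3][C@H:9](C2CC2)[O:7]1`

As drawn, from left to right, either reaction is a hetero-Diels-Alder reaction of a diene with a heterodienophile.

The single change between the two structures is the group on C9: the methylsulfonyl member carries a methylsulfonyl group there, bonded through its sulfur, and the cyclopropyl member carries a cyclopropyl group, bonded through a carbon of its three-membered ring. C9 is one terminal carbon of an open-chain diene whose carbons run C4, C1, C3, C9, with the double bonds at C4-C1 and C3-C9. The opposite terminus, C4, is an unsubstituted methylene carbon. The partner is the same in both members: acrolein, an aldehyde whose carbonyl carbon C8 and oxygen O7 are the reacting atoms and whose vinyl group stays as drawn. In both reactions two bonds form, C4-C8 and C9-O7, and the varied group therefore stands on an atom that gains a bond. No bond breaks outright. C4-C1 drops to a single bond, as do C3-C9 and C8-O7, and C1-C3 rises to a double bond. Each product is a six-membered ring of O7, C8, C4, C1, C3 and C9, with one ring oxygen. The vinyl group stands on C8 and the varied group on C9, the two ring carbons bonded to O7.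

A gap is called only where it is larger than 1.0 kcal/mol; the barriers are told in electronic energy, in the gas phase; no structure is optimised anew for either level: the geometries are those of B3LYP-D3(BJ)/def2-SVP; the zero of both barriers is the separated molecules.

At B3LYP-D3(BJ)/def2-SVP, the methylsulfonyl member has a barrier of 18.0 kcal/mol and the cyclopropyl member one of 19.8 kcal/mol: the two lie 1.8 kcal/mol apart, and the methylsulfonyl member has the lower barrier.

The methylsulfonyl member comes to a barrier of 25.8 kcal/mol at ωB97M-V/def2-TZVP, the cyclopropyl member to one of 23.9 kcal/mol: the two lie 1.9 kcal/mol apart, and the cyclopropyl member has the lower barrier.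

The methylsulfonyl member's barrier moves by +7.8 kcal/mol from B3LYP-D3(BJ)/def2-SVP to ωB97M-V/def2-TZVP, the cyclopropyl member's by +4.1 kcal/mol; the gap between the two, counted as the cyclopropyl member's barrier less the methylsulfonyl member's, changes from +1.8 kcal/mol to -1.9 kcal/mol, by 3.7 kcal/mol.

For the 509 pairs counted in this class, which 516 reactions make up, barriers move by 5.1 kcal/mol in the median, gaps by 0.5 kcal/mol, each taken without its sign; in eight of ten pairs the gap moves by 0.9 kcal/mol at most; 357 of the pairs have a gap that is called at B3LYP-D3(BJ)/def2-SVP: at ωB97M-V/def2-TZVP the order is kept in 331 of these, turned round in 1 and too close to call in 25; this pair is among those counted.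

With a further pair of the class in view, the gap at B3LYP-D3(BJ)/def2-SVP stands for the gap at ωB97M-V/def2-TZVP, give or take 0.9 kcal/mol in eight cases of ten; the barriers themselves move at least twice as far: 5.1 kcal/mol in the median against 0.5 kcal/mol; how true either level is lies outside these numbers.

For this pair the gap's move is 3.7 kcal/mol: beyond the 0.9 kcal/mol of eight in ten; the pair's order turns: the methylsulfonyl member has the lower barrier at B3LYP-D3(BJ)/def2-SVP, the cyclopropyl member at ωB97M-V/def2-TZVP.

How often such an estimate holds was counted on some computed cases of the class; for further cases it may hold less often.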